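Two tetrazoles, one change. I start with the drawings: `CC(C)(C)[n:9]1[n:3][cH:2][n:6][n:8]1` and `COc1ccc(-[n:9]2[n:3][cH:2][n:6][n:8]2)cc1`. Each is a five-membered ring with four nitrogens and one carbon. Going round the ring, the atoms are N9, N3, C2, N6 and N8. C2 carries a hydrogen. One molecule has a tert-butyl group on N9, the other a 4-methoxyphenyl group on N9. Nothing else differs.

I write the step down: `CC(C)(C)[n:9]1[n:3][cH:2][n:6][n:8]1>>CC(C)(C)[N-:9][N+:3]#[CH:2].[N:6]#[N:8]`. Two bonds break, C2-N6 and N9-N8. N6 and N8 leave as dinitrogen, `N#N`. C2, N3 and N9 stay behind as one chain. So the changed group sits directly on an atom that loses a bond.

What would each group do there? The forecaster pictured density gathering on N9 as N9-N8 stretched. An aryl ring on N9 should spread that density into its own pi system. A tert-butyl group would offer only weak inductive donation, and it would do little for a fragment spreading charge. The forecaster expected the 4-methoxyphenyl member to have the lower barrier. It reasoned that the aryl ring would also stabilise the reactant somewhat, and that this would limit the gap.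

One convention comes in here: energies are given in electronic energy at ωB97M-V/def2-TZVP//B3LYP-D3(BJ)/def2-SVP in the gas phase, unless something else is named, and a barrier is counted from the reactant at its lowest located minimum. The blind forecast that the 4-methoxyphenyl member would have the lower barrier holds: the barrier in electronic energy above the reactant at its lowest located minimum at ωB97M-V/def2-TZVP//B3LYP-D3(BJ)/def2-SVP in the gas phase for the tert-butyl member, 52.2 kcal/mol, is higher than that for the 4-methoxyphenyl member, 49.2 kcal/mol.

Now the gap. In the calculation, the barrier in electronic energy above the reactant at its lowest located minimum at ωB97M-V/def2-TZVP//B3LYP-D3(BJ)/def2-SVP in the gas phase of the tert-butyl member lies 3.0 kcal/mol above that of the 4-methoxyphenyl member. The blind forecast of 4.0 kcal/mol for the gap by which the 4-methoxyphenyl member would lie below the other, both barriers taken in electronic energy above the reactant at its lowest located minimum at ωB97M-V/def2-TZVP//B3LYP-D3(BJ)/def2-SVP in the gas phase, came out 1.0 kcal/mol too large, which counts as a hit.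

On to the transition states, one bond at a time. I take N9-N8 now, the bond at the changed group. In the optimised structures, N9-N8 at the transition state of the tert-butyl member, 2.22 Å, is shorter than that bond at the transition state of the 4-methoxyphenyl member, 2.28 Å.

Then C2-N6, whose atoms carry neither group. For how far each bond has come, the bond orders are of Wiberg's kind, in the IAO basis, at B3LYP-D3(BJ)/def2-SVP. The two members are about the same in the C2-N6 distance, the share of its change in bond order that C2-N6 has made and the share of its change in bond order that N9-N8 has made, all at the transition state.

Place on the path next. The transition state is late in both members.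

I check where the step ends, with dinitrogen gone and the chain left behind. Here, the reaction energy in electronic energy between the separate, relaxed molecules of the two sides at ωB97M-V/def2-TZVP//B3LYP-D3(BJ)/def2-SVP in the gas phase for the 4-methoxyphenyl member, 22.9 kcal/mol, is lower than that for the tert-butyl member, 26.4 kcal/mol.

One more pair of barriers remains. The barrier in electronic energy above the reactant at its lowest located minimum at B3LYP-D3(BJ)/def2-SVP in the gas phase for the 4-methoxyphenyl member, 41.2 kcal/mol, is lower than that for the tert-butyl member, 45.5 kcal/mol.

Does the N9-N8 distance at the transition state go along with the barrier?

In this pair the lower barrier in electronic energy above the reactant at its lowest located minimum at ωB97M-V/def2-TZVP//B3LYP-D3(BJ)/def2-SVP in the gas phase goes with the longer N9-N8 distance at the transition state.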